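How high is the barrier when a ketone takes up hydrogen from an iridium hydride? The ketone here is a dimethyl chromanone with a cyclopentylaminoethoxy chain on its aromatic ring, and its partner is a cyclopentadienyl iridium hydride, drawn here: `CC1(C)C[C:3](=[O:1])c2ccc(OCCNC3CCCC3)cc2O1.[IrH+:5]<-1<-2<-3<-4<-5([N:4](S(=O)(C)=O)CC[NH2:6]5)<-[cH]5[cH]4[cH-]1[cH]2[cH]35>>CC1(C)C[C@H:3]([OH:1])c2ccc(OCCNC3CCCC3)cc2O1.[Ir+:5]1<-2<-3<-4<-5([N:4](CC[NH:6]1)S(=O)(=O)C)<-[cH]1[cH-]5[cH]4[cH]2[cH]13`

A neural network potential named OrbMol v2 yielded both energies and geometries. Arrows mark atoms through which ligands lend electrons to the metal, and neighbouring carbons with arrows are held side-on as one unit. In the starting complex Ir5 bears cyclopentadienyl and a mesylated ethylenediamine. Ir5 also holds H5, and N6 of that ligand carries H6, while N4 carries the mesyl group. The whole is neutral, as the charges drawn on the metal and on its ring cancel. The drawing shows a transfer of two hydrogens, one from iridium and one from nitrogen, to a carbonyl group. As the drawing has it, C3-H5 and O1-H6 form while Ir5-H5 and N6-H6 break. At the start and at the end the two drawn molecules make up a single complex. The aromatic ring on C3 faces the ring ligand of Ir5, and the opposite arrangement was not computed.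

The forecaster was given the drawing, the kind of step, the method and a note on the starting form, and no number. The forecaster took H5 as the hydridic partner and the amine proton H6 as the acidic one, and pictured a concerted outer-sphere transfer in which hydride reached C3 ahead of the proton reaching O1, because the ketone turned strongly basic only once C3 began to accept H5. The mesyl group seemed to make N4 a weak donor, which left the metal electrophilic and the hydride reluctant to leave, although the amido N6 could then donate into the metal and make the unsaturated fragment tolerable. The forecaster judged that the bare cyclopentadienyl ring, a weaker donor than a permethylated one, added slightly to the barrier. It also judged the ketone deactivated, as the ring oxygen and the para alkoxy group pushed electron density through the aryl ring into the carbonyl and reduction gave up that conjugation, and it reasoned that this argued for a moderately high barrier and a somewhat late saddle point. An attractive contact between the aryl ring and the cyclopentadienyl ligand was thought to offset part of that cost, and the pendant amine chain seemed too remote to matter beyond dispersion. A hydrogen bond between the alcohol and the amido nitrogen was taken to hold the product pair, which led the forecaster to a modestly uphill step.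

The forecast now meets the calculation. OrbMol v2 was fitted to ωB97M-V/def2-TZVPD, and a small network trained at this level on similar steps corrected the electronic energies. Zero-point energy is left out of the electronic energies, while a hydrogen moves in this step. The measure is gas-phase electronic energy, from the starting form. The step carries an activation barrier of 31.2 kcal/mol. Just one starting conformer and arrangement of the partners was followed. The step ends 15.2 kcal/mol above its start, which leaves 16.0 kcal/mol for the reverse step. For the barrier the guess was 11.0 kcal/mol, 20.2 kcal/mol too low. The guess for the end minus the start, 4.0 kcal/mol, came out 11.2 kcal/mol too low.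

The bond lengths come next. At the saddle point the hydride lies nearer to carbon than to the metal but still bridges both, and the proton is on the move. At the top C3-H5 is 1.24 Å, at the finish 1.10 Å, and O1-H6 is 0.98 Å at the finish. On C3-H5 at the saddle the forecaster offered 1.50 Å, which is 0.26 Å too long. At the outset Ir5-H5 is 1.59 Å, at the top 1.94 Å. The guess of 1.73 Å for Ir5-H5 at the saddle lay 0.21 Å too short. N6-H6 moves from 1.02 Å at the outset to 1.18 Å at the top. No length is given for O1-H6 at the saddle point, where the method is less sure. The frame around the moving hydrogens takes part. O1-C3 goes from 1.22 Å through 1.33 Å at the top to 1.41 Å. At the outset Ir5-N6 is 2.14 Å, at the top 2.09 Å, at the finish 1.95 Å. Ir5-N4 measures 2.04 Å at the top, against 2.09 Å at the outset and 2.01 Å at the finish. The angle Ir5-H5-C3 measures 149° at the top, and the angle N6-H6-O1 measures 168° at the top. Just this step of the cycle was calculated.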